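As drawn, the fluoro member of this series is `F/[CH:3]=[CH:2]/[CH:7]=[CH2:4].c1coc([CH:8]=[O:9])n1>>F[C@H:3]1[CH:2]=[CH:7][CH2:4][C@@H:8](c2ncco2)[O:9]1`. A fluorine atom sits directly on C3, one of the two carbons at the ends of the four-carbon chain, and C4 at the other end is a methylene carbon with no group on it. The partner is the same aldehyde in all four members, `[O:9]=[CH:8]c1ncco1`. Its carbonyl carbon is C8 and its carbonyl oxygen is O9, and C8 carries a five-membered ring holding one nitrogen and one oxygen, attached through the ring carbon that lies between those two atoms.

The chain is what changes. Beside the fluoro chain `[CH2:4]=[CH:7]/[CH:2]=[CH:3]/F` stand the methylthio chain `[CH2:4]=[CH:7]/[CH:2]=[CH:3]/SC`, the acetyl chain `[CH2:4]=[CH:7]/[CH:2]=[CH:3]/C(C)=O` and the methyl chain `[CH2:4]=[CH:7]/[CH:2]=[CH:3]/C`. In each member the same two bonds form. C4-C8 joins the methylene end of the chain to the aldehyde carbon, and C3-O9 joins the substituted end to the aldehyde oxygen. The group that varies therefore stands on the carbon that takes up O9, while C4 keeps its two hydrogens and bears nothing that differs from member to member. Along the chain, C3 and C4 lie three bonds apart.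

The drawn product of the fluoro member is `F[C@H:3]1[CH:2]=[CH:7][CH2:4][C@@H:8](c2ncco2)[O:9]1`, a six-membered ring of C3, C2, C7, C4, C8 and O9 with a carbon-carbon double bond in it. C8-O9 drops to a single bond, C4-C7 drops to a single bond, C2-C3 drops to a single bond, and C7-C2 rises to a double bond. The other members are drawn in the same way. At the transition state of every member the reacting atoms form a ring of six atoms.

The atom bonded to C3 sorts the members into two groups. In the fluoro and methylthio members that atom is a heteroatom: fluorine in the one, and in the other a sulfur that carries a methyl group in turn. In the acetyl and methyl members C3 is bonded to carbon. The acetyl member has there a carbonyl carbon bearing a methyl group and a doubly bonded oxygen, a second carbonyl in the system beside that of the aldehyde. The methyl member has a carbon with three hydrogens.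

The forecaster reasoned that the aldehyde would act as the electron-poor partner. It reasoned that the barrier should fall as the chain became richer in electrons, particularly at C4. The forecaster expected a donor on C3 to push density onto C4 through the conjugated system. The forecaster judged the methylthio group the strongest donor and expected the lowest barrier there. The methyl group should come next as a weaker donor. The forecaster thought that fluorine would donate weakly through its lone pairs and withdraw strongly through the bonds, so its barrier should sit above that of the methyl member. The forecaster argued that the acetyl group would pull density away from the chain. The forecaster expected that the acetyl member would have the highest barrier of the four.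

The energies enter here. For all that comes, the level is ωB97M-V/def2-TZVP//B3LYP-D3(BJ)/def2-SVP in the gas phase, the energies are given in electronic energy and a barrier is counted from the separated molecules, unless something else is named.

The blind forecast that the barriers would rise in the order the methylthio member, the methyl member, the fluoro member and the acetyl member holds as far as the calculation tells them apart: in rising order of the barrier in electronic energy above the separated molecules at ωB97M-V/def2-TZVP//B3LYP-D3(BJ)/def2-SVP in the gas phase: the methylthio member, 17.5 kcal/mol; the methyl member, 19.2 kcal/mol, and the fluoro member, 19.4 kcal/mol, about the same; the acetyl member, 22.8 kcal/mol. The four members span a range of 5.3 kcal/mol between the lowest and the highest value of the barrier in electronic energy above the separated molecules at ωB97M-V/def2-TZVP//B3LYP-D3(BJ)/def2-SVP in the gas phase in the series.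

What of the energy of the whole step, from the separate molecules to the ring? The calculation assigns a reaction energy for the fluoro member of -36.2 kcal/mol in electronic energy between the separate, relaxed molecules of the two sides at ωB97M-V/def2-TZVP//B3LYP-D3(BJ)/def2-SVP in the gas phase. Next comes a reaction energy for the methylthio member of -28.5 kcal/mol in electronic energy between the separate, relaxed molecules of the two sides at ωB97M-V/def2-TZVP//B3LYP-D3(BJ)/def2-SVP in the gas phase. Beside it stands a reaction energy for the methyl member of -29.5 kcal/mol in electronic energy between the separate, relaxed molecules of the two sides at ωB97M-V/def2-TZVP//B3LYP-D3(BJ)/def2-SVP in the gas phase. With these goes a reaction energy for the acetyl member of -26.9 kcal/mol in electronic energy between the separate, relaxed molecules of the two sides at ωB97M-V/def2-TZVP//B3LYP-D3(BJ)/def2-SVP in the gas phase.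

The saddle points themselves remain to be read. For their description, the charges are IAO charges and the bond orders are of Wiberg's kind, in the IAO basis, at B3LYP-D3(BJ)/def2-SVP. How far have the two new bonds come at the transition state? The calculation places C4-C8 at 2.08 Å and C3-O9 at 1.99 Å at the transition state of the fluoro member, and the transition state of the fluoro member is early. The optimised geometry of the sulfur-bearing chain has C4-C8 at 1.97 Å and C3-O9 at 2.12 Å at the transition state of the methylthio member, and at the transition state of the methylthio member, C4-C8 is further along than C3-O9. The transition state of the methylthio member is central. The two members with carbon on C3 show C4-C8 at 1.99 Å and C3-O9 at 2.04 Å at the transition state of the acetyl member, and C4-C8 at 2.05 Å and C3-O9 at 2.01 Å at the transition state of the methyl member. The transition state of the acetyl member is central, and the transition state of the methyl member is central.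

Does the C4-C8 distance at the transition state go along with the barrier?

Among the four members, in two of the four pairs that differ in both, the lower barrier in electronic energy above the separated molecules at ωB97M-V/def2-TZVP//B3LYP-D3(BJ)/def2-SVP in the gas phase goes with the shorter C4-C8 distance at the transition state, in the other two with the longer: the two do not go one way together; in one further pair the barrier differs though that distance does not.

The charges on the reacting atoms come next. O9 arrives from the aldehyde in every member. In rising order of the charge on O9 at the transition state: the methylthio member, -0.48 e; the acetyl member, -0.45 e, and the fluoro member, -0.45 e, and the methyl member, -0.45 e, about the same. The aldehyde carbon shows C8 with a charge of 0.14 e at the transition state of the fluoro member and C8 with a charge of 0.14 e at the transition state of the methylthio member, and beside these stand C8 with a charge of 0.14 e at the transition state of the acetyl member and C8 with a charge of 0.14 e at the transition state of the methyl member. The methylene end of the chain has C4 with a charge of -0.29 e at the transition state of the fluoro member and C4 with a charge of -0.29 e at the transition state of the methylthio member. In the other two cases the calculation has C4 with a charge of -0.27 e at the transition state of the acetyl member and C4 with a charge of -0.28 e at the transition state of the methyl member.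

C3 bears the group that varies. In rising order of the charge on C3 at the transition state: the methylthio member, -0.13 e; the acetyl member, -0.05 e; the methyl member, 0.04 e; the fluoro member, 0.30 e.

Does the charge on C3 at the transition state go along with the barrier?

Among the four members, in three of the five pairs that differ in both, the lower barrier in electronic energy above the separated molecules at ωB97M-V/def2-TZVP//B3LYP-D3(BJ)/def2-SVP in the gas phase goes with the more negative charge on C3 at the transition state, in the other two with the more positive: the two do not go one way together.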